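Nothing can be judged until the structures are on the table: `N1(C)CCN(CC1)S(=O)(c1ccc(NC2N[C@H:4]3[CH:9]=[CH:2]C(c4cn(C5CC5)nc4)=CN3C(C=2C)=O)c(F)c1)=O.c1cccc2C(=O)[N:7]([O:3])C(=O)c21>>N12[C:4]([CH:9]=[CH:2]C(c3cn(C4CC4)nc3)=C2)NC(Nc2ccc(S(=O)(=O)N3CCN(CC3)C)cc2F)=C(C)C1=O.C1(=O)[N:7]([OH:3])C(=O)c2c1cccc2`

In kind, the step is a hydrogen atom transfer to the phthalimide N-oxyl radical.

What exactly sits around the reacting atoms? In the substrate, C4 carries H4 and has three further neighbours: a ring nitrogen that bears a hydrogen, a second ring nitrogen that also carries the ring carbonyl carbon, and C9. C9 is double-bonded to C2, and C2 is bonded to the ring carbon that bears the cyclopropyl-substituted pyrazole. In the phthalimide oxyl, O3 is the radical oxygen on N7, and N7 stands between two carbonyl groups.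

What must change is plain from the drawing: C4-H4 breaks and H4-O3 forms. In the product, C4 is drawn as a radical carbon, bonded to both nitrogens and to C9, and O3 carries the former H4 as a hydroxyl group on N7.

The drawing cannot answer the rest. At the saddle point, how far is H4 from C4, and how far from O3? C4-C9, C9-C2 and N7-O3 are drawn the same on both sides, so do their lengths stay put? And what does the step cost?

Take the hydrogen first. The substrate has C4-H4 at 1.11 Å at the path's reactant end. The saddle point shows an H4-O3 distance of 1.53 Å and C4-H4 at 1.18 Å. For comparison, the product has H4-O3 of length 0.97 Å at the path's end.

What about the bond next to the radical oxygen? For it the calculation yields N7-O3 measuring 1.25 Å at the reactant end of the path, N7-O3 at 1.31 Å at the transition state and N7-O3 at 1.37 Å at the end of the path.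

Does the substrate's carbon frame respond as well? Beside C4 there is C4-C9 at 1.50 Å at the start of the path, C4-C9 at 1.47 Å at the saddle and C4-C9 at 1.36 Å at the end of the path. One bond further out, the computed structures have C9-C2 measuring 1.33 Å at the path's reactant end, C9-C2 at 1.34 Å at the saddle point and C9-C2 at 1.41 Å at the end of the path.

Geometry says nothing about cost, and for that an energy is needed. Here, barriers are counted from the complex of both partners, as gas-phase free energy (298 K and 1 atm, low modes treated after Grimme).

Behind energies and coordinates stands a neural network potential named OrbMol v2. The potential imitates ωB97M-V with def2-TZVPD. Each electronic energy holds a correction from a small network trained on like steps at the potential's target DFT level.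

How high, then, is the step? The calculation returns a barrier that comes to 7.4 kcal/mol. The start is one located arrangement of the partners, in one conformer, which need not be the lowest.

Where does the step finish? It comes out with a -22.4 kcal/mol reaction energy between the two end minima, the products lying together as one complex. The saddle point lies below the separated partners. The thermal terms stem from the potential without the correction.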